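`C/[N:7]=[N+:1](\C)[N-:5]c1ccccc1.FC(F)(F)[C:6]#[CH:9]`

What happens to the barrier when the group on C6 of the alkyne goes from trifluoromethyl to methyl? The three-nitrogen molecule `C/[N:7]=[N+:1](\C)[N-:5]c1ccccc1` is common to both reactions, with methyl on N7, methyl on N1 and phenyl on N5. The alkynes are `[CH:9]#[C:6]C(F)(F)F` and `[CH:9]#[C:6]C`, each with a terminal C9 that carries hydrogen and an inner C6 that carries the varied group. Drawn out, the trifluoromethyl case is `C/[N:7]=[N+:1](\C)[N-:5]c1ccccc1.FC(F)(F)[C:6]#[CH:9]>>C[N:7]1[N:1](C)[N:5](c2ccccc2)[C:6](C(F)(F)F)=[CH:9]1`. Two bonds form, N7-C9 and N5-C6, and a ring of five atoms closes; N7-N1 drops to a single bond and C6-C9 to a double bond. The change sits directly on a reacting atom: C6 is one end of a new bond, and C9, the other alkyne carbon, is next to it. Open points for myself: does N5-C6 look different at the transition state, does N7-C9, and what charges sit on N5, C6 and C9?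

Energy convention for these notes: unless something else is named, an energy here is an electronic energy at ωB97M-V/def2-TZVP on geometries from B3LYP-D3(BJ)/def2-SVP in the gas phase, and a barrier is counted from the separated molecules. In the calculation, going from the trifluoromethyl member to the methyl member raises the barrier in electronic energy above the separated molecules at ωB97M-V/def2-TZVP//B3LYP-D3(BJ)/def2-SVP in the gas phase by 7.7 kcal/mol, from 8.3 kcal/mol to 16.0 kcal/mol. With energies taken straight from the geometry calculations, the barrier in electronic energy above the separated molecules at B3LYP-D3(BJ)/def2-SVP in the gas phase for the trifluoromethyl member, 3.5 kcal/mol, is lower than that for the methyl member, 11.3 kcal/mol.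

Now the two saddle points, one bond at a time. The bond orders are of Wiberg's kind, in the IAO basis and the charges are IAO charges, at B3LYP-D3(BJ)/def2-SVP. The transition state is early in both members. Start at the atom with the group: how long is N5-C6? N5-C6 at the transition state of the trifluoromethyl member, 2.33 Å, is longer than that bond at the transition state of the methyl member, 2.24 Å. And N7-C9, the bond at the other alkyne carbon? Here the two members are about the same in the N7-C9 distance and the charge on N7, all at the transition state. Inside each member, how do the two new bonds stand against each other? N5-C6 at the transition state of the trifluoromethyl member, 2.33 Å, is longer than N7-C9, 2.00 Å, and N7-C9 at the transition state of the methyl member, 2.01 Å, is shorter than N5-C6, 2.24 Å.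

Where does each step end? On the product side, the reaction energy in electronic energy between the separate, relaxed molecules of the two sides at ωB97M-V/def2-TZVP//B3LYP-D3(BJ)/def2-SVP in the gas phase for the methyl member, -63.8 kcal/mol, is higher than that for the trifluoromethyl member, -69.7 kcal/mol.

Back to the reacting atoms, this time for charges. At N5, the charge on N5 at the transition state of the trifluoromethyl member, -0.20 e, is more positive than that at the transition state of the methyl member, -0.24 e. At C6, the carbon bearing the varied group, the charge on C6 at the transition state of the methyl member, -0.03 e, is more positive than that at the transition state of the trifluoromethyl member, -0.15 e. Then C9: what charge sits on the carbon that carries hydrogen? The charge on C9 at the transition state of the methyl member, -0.21 e, is more negative than that at the transition state of the trifluoromethyl member, -0.13 e. Does the charge on C9 go along with the barrier here?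

In this pair the lower barrier in electronic energy above the separated molecules at ωB97M-V/def2-TZVP//B3LYP-D3(BJ)/def2-SVP in the gas phase goes with the less negative charge on C9 at the transition state.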